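Which bonds change in `CCCC[c:8]1[n:4][n:6][n:1](C)[n:3]1>>CCCC[C:8]#[N+:3][N-:1]C.[N:4]#[N:6]`, and what stands on each side of this step? A butyl chain sits on C8, the one carbon of the ring, and a methyl group sits on N1. As drawn, from left to right, this step is a loss of dinitrogen from a 2-substituted tetrazole to a nitrile imine. The reactant `CCCC[c:8]1[n:4][n:6][n:1](C)[n:3]1` is an uncharged five-membered ring of one carbon and four nitrogens, in the sequence C8, N4, N6, N1, N3, with N3 closing the ring back to C8. Two ring bonds break: C8-N4 and N1-N6. These two breaks open the ring and cut out the pair N4 and N6, which leaves as dinitrogen, `[N:4]#[N:6]`, with its N6-N4 bond drawn triple. The other product, `CCCC[C:8]#[N+:3][N-:1]C`, is an open chain, and C8-N3 is drawn triple in it. N3 bears a formal positive charge and N1 a formal negative charge. Neither product holds a connection between atoms that were apart in the reactant: C8-N3 and N6-N4 are ring bonds that are drawn as triple bonds on the product side. C8 now has two neighbours, the butyl chain and N3, and N1 has two, N3 and the methyl group. One set of geometries, optimised at B3LYP-D3(BJ)/def2-SVP, serves both levels; the comparison is of electronic energies in the gas phase; each reaction energy is taken between the separate, relaxed molecules of the two sides. The reaction energy of this step is 24.6 kcal/mol at M06-2X/def2-TZVP, 28.0 kcal/mol at ωB97M-V/def2-TZVP; the shift is +3.4 kcal/mol. Among the 274 steps counted for this class, shifts run from +3.0 kcal/mol to +5.4 kcal/mol in eight cases of ten, with a median of +3.6 kcal/mol; this step is among those counted and lies inside that span. On a further step of the class, the reaction energy at ωB97M-V/def2-TZVP is estimated as the one at M06-2X/def2-TZVP plus 3.6 kcal/mol, give or take 1.8 kcal/mol (how far that span reaches from its median); that margin is on the change of level alone. For this step the rule yields 24.6 kcal/mol plus 3.6 kcal/mol, that is 28.2 kcal/mol, against 28.0 kcal/mol at ωB97M-V/def2-TZVP, 0.2 kcal/mol away, inside the margin.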